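`O=C(c1cccc([C:1]#[N+:5][S-:7])c1)C(F)(F)F.N#C[C:4]#[C:2]C#N`

Start with what sits on the reacting atoms. C1 carries a benzene ring, and at the meta position of that ring stands a ketone whose carbonyl carbon also bears a trifluoromethyl group. C1 is joined by a triple bond to N5, and N5 is joined to S7, which gives you a short chain with carbon at one end and sulfur at the other: `O=C(c1cccc([C:1]#[N+:5][S-:7])c1)C(F)(F)F`. As drawn, N5 has a formal positive charge and S7 a formal negative charge.

What does the other molecule bring? It brings one triple bond, C4-C2, and each of those two carbons bears a cyano group: `N#C[C:4]#[C:2]C#N`.

Now put the two side by side. You have two chain ends, C1 and S7, and two alkyne carbons, C4 and C2. Does it matter which alkyne carbon goes to which end? It does not: C4 and C2 carry identical groups, and either choice draws one and the same structure. Two bonds form in this step, C1-C4 and S7-C2, and the chain closes onto the alkyne: `N#C[c:4]1[c:1](-c2cccc(C(=O)C(F)(F)F)c2)[n:5][s:7][c:2]1C#N`.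

What do you see in that product? The ring has five members: three carbons, a nitrogen and a sulfur. Walk round it and you pass C1, N5, S7, C2, C4, and then you are back at C1. C1 keeps its benzene ring, with the ketone still in place at the meta position, and C4 and C2 keep their cyano groups. N5 and S7 show no formal charge any more.

Energies are electronic, at B3LYP-D3(BJ)/def2-SVP; the barrier is counted from the complex of the two partners; each number in a solvent rests on single points at the gas-phase geometries and is set against the gas phase; 0.5 kcal/mol or less counts as about the same. The calculation gives this step a barrier of 9.7 kcal/mol in the gas phase. The conductor-like model lowers the barrier by 0.7 kcal/mol in acetonitrile and lowers it by 0.4 kcal/mol in toluene: the second counts as about the same as in the gas phase. SMD lowers the barrier by 0.1 kcal/mol in acetonitrile and raises it by 0.5 kcal/mol in toluene: both count as about the same as in the gas phase. The two continuum models part most for toluene: SMD gives a barrier 0.9 kcal/mol higher than the conductor-like model. The charges are IAO charges. The labelled atoms are C1, N5 and S7 of the chain and C4 and C2 of the alkyne; C1-C4 and S7-C2 form at them, and C1-N5 and C4-C2, triple bonds as drawn on the left, become ring bonds in the product. At the transition state the labelled atoms bear 0.30 e more charge, signs aside, than at the reactant end of the path. Take 100 steps computed alike whose labelled atoms bear over 0.10 e more charge, signs aside, at the transition state: acetonitrile in the conductor-like model lowers the barrier in 62 of them, leaves it about the same in 21 and raises it in 17; this step is among the 62 with the lower barrier; in SMD acetonitrile leaves this step's barrier about the same.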